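Read the groups at the reacting atoms off this drawing: `[N-:2]=[N+:1]=[O:6].O=C(Oc1ccccc1)[CH:5]=[CH2:8]>>O=C(Oc1ccccc1)[C@@H:5]1[O:6][N:1]=[N:2][CH2:8]1`. The step drawn here, read from left to right, is a 1,3-dipolar cycloaddition of nitrous oxide to an alkene. The alkene is phenyl acrylate. In it, C5 carries the ester group and one hydrogen, while C8 is a methylene end with two hydrogens and no other substituent. The carbonyl carbon of the ester is joined directly to C5. The single-bonded oxygen of the ester carries a phenyl ring, a ring of six carbons, and neither that oxygen nor the ring takes part in any bond that changes. The other molecule is a chain of three atoms with no substituent at all: N2 at one end, N1 in the middle and O6 at the other end. As drawn, N2 bears a formal negative charge, N1 a formal positive charge and O6 no charge, and N1 is double-bonded to each of its neighbours. Each end of this chain meets one alkene carbon: O6 meets C5, the carbon with the ester group, and N2 meets C8, the methylene end. Two bonds form in this step, O6-C5 and N2-C8. O6-N1 drops to a single bond, and C5-C8 drops to a single bond. No hydrogen changes its place. The product is a ring of five atoms with no formal charges, and it holds a nitrogen-nitrogen double bond. C5 now bears O6, C8, the ester group and one hydrogen, and it is drawn with one definite configuration. C8 is now a ring methylene bonded to N2. Geometries from B3LYP-D3(BJ)/def2-SVP; on them electronic energies in the gas phase, barriers from the separated molecules. At B3LYP-D3(BJ)/def2-SVP this step's barrier is 23.3 kcal/mol, at ωB97M-V/def2-TZVP 27.6 kcal/mol: a move by +4.3 kcal/mol. That move has a median of +4.9 kcal/mol in its class (75 steps computed alike) and runs from +3.8 kcal/mol to +5.8 kcal/mol in eight of ten: this step lies inside that span. Add the class's median to a barrier at B3LYP-D3(BJ)/def2-SVP: in eight of ten or more of these steps the sum lay within 1.1 kcal/mol of the barrier at ωB97M-V/def2-TZVP; on a next step of the class allow for as much. On this step itself 23.3 kcal/mol with the median added gives 28.2 kcal/mol, 0.6 kcal/mol from the 27.6 kcal/mol at ωB97M-V/def2-TZVP: within that allowance; with nothing added the two barriers lie 4.3 kcal/mol apart; this step is itself among the 75 steps counted.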